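The forecaster could see the two drawn structures, the bonds that change, and the level and medium asked for; it could see no energy, no length and no bond order. The reactant is `C[O:5][C:7](=[O:9])/[C:2](N)=[N:6]/O`, an ester whose carbonyl carbon C7 is bonded to C2, and C2 bears an amino group and is doubly bonded to the oxime nitrogen N6, which carries a hydroxyl group. The product is `C[O:5][N:6](O)[C:2](N)=[C:7]=[O:9]`. Reading one structure against the other, the methoxy oxygen O5 moves from C7 to N6: C7-O5 breaks and O5-N6 forms. In the same step C2-N6 drops to a single bond and C7-C2 rises to a double bond, so that C2, C7 and O9 end as a cumulated chain. The reacting atoms O5, C7, C2 and N6 form a ring of four atoms at the transition state.

The forecaster reasoned that the departure of the methoxy group would cost the ester its stabilisation. It reasoned that the cumulated product would be a high-energy species even with the amino group on C2 feeding electron density into it. The nitrogen N6 would have to accept a second oxygen beside its hydroxyl oxygen, and the new bond was expected to be weak. The forecaster thought that a migrating oxygen in so small a ring could not use an extended array of orbitals, and that both partial bonds would stay long. From these costs it expected a barrier above that of ordinary rearrangements in one step. The forecaster argued that the product side should lie above the ester, so that the saddle point should look like the product. The breaking bond C7-O5 was expected to be stretched beyond its ester length, while the forming bond O5-N6 should already be fairly short.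

The geometry comes next. The optimised reactant has C7-O5 at 1.33 Å at the reactant end of the path, and the saddle point shows C7-O5 at 1.80 Å at the transition state. For this bond, the forecast of 1.95 Å for C7-O5 was 0.15 Å too long, which counts as a hit. The new bond stands as O5-N6 at 1.77 Å, against O5-N6 at 1.41 Å at the product end of the path. The blind forecast of 1.85 Å for O5-N6 at the transition state was 0.08 Å too long, which counts as a hit.

How far have the bonds come at the saddle point? A convention is needed here: by bond order is meant the Wiberg bond order in the IAO basis, by charge the IAO charge, at B3LYP-D3(BJ)/def2-SVP. In these terms O5-N6 has covered 61% of the way to its product bond order at the transition state, and C7-O5 has covered 63% of the way to its product bond order. The calculation adds that on average the two forming and breaking bonds stand at 62% of their change in bond order, and that the path has a single stage. On the place of the saddle point along the path, the blind forecast that the transition state would be late holds: the saddle point is late.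

The energies remain, and their convention is this: barriers are counted from the minimum at the reactant end of the path; unless something else is named they are given in electronic energy, in the gas phase, at ωB97M-V/def2-TZVP//B3LYP-D3(BJ)/def2-SVP. The two ends of the path are separated by a 71.7 kcal/mol reaction energy in electronic energy between the minima at the two ends of the path at ωB97M-V/def2-TZVP//B3LYP-D3(BJ)/def2-SVP in the gas phase. The climb to the saddle point comes out as a barrier of 90.8 kcal/mol in electronic energy above the minimum at the reactant end of the path at ωB97M-V/def2-TZVP//B3LYP-D3(BJ)/def2-SVP in the gas phase. As to its height, the blind forecast of 48.0 kcal/mol for the barrier in electronic energy above the minimum at the reactant end of the path at ωB97M-V/def2-TZVP//B3LYP-D3(BJ)/def2-SVP in the gas phase was 42.8 kcal/mol too low.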